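Bonds to make and break in `CC[C:10]1=[CH:3][C@H:5]2[N:11]=[N:9][C@:4]1(C)[N:2]=[N:1]2>>CC[c:10]1[c:4](C)[n:9][n:11][cH:5][cH:3]1.[N:1]#[N:2]`: none forms between atoms that are apart on the left, and two break, C4-N2 and N1-C5. The step drawn here, read from left to right, is a retro-Diels-Alder loss of dinitrogen from the bicyclic adduct of an azine and an alkyne. The left side is one molecule, `CC[C:10]1=[CH:3][C@H:5]2[N:11]=[N:9][C@:4]1(C)[N:2]=[N:1]2`, a bicycle with C4 and C5 as its bridgeheads. Three bridges of two atoms each join those bridgeheads: C10 and C3 share a carbon-carbon double bond, with C10 on C4 and C3 on C5; N9 and N11 share a nitrogen-nitrogen double bond, with N9 on C4 and N11 on C5; N2 and N1 share another, with N2 on C4 and N1 on C5. Any two bridges make a six-membered ring. C4 carries a methyl group and C5 a hydrogen, while C10 carries an ethyl group and C3 a hydrogen. The right side is two molecules. One is `CC[c:10]1[cH:3][cH:5][n:11][n:9][c:4]1C`, a pyridazine whose ring holds C4, N9, N11, C5, C3 and C10, with its two nitrogens adjacent. The other is `[N:1]#[N:2]`, dinitrogen, made of N1 and N2, and N2-N1 is a triple bond there. C4-N9, C4-C10, C5-N11 and C5-C3, drawn single on the left, gain double-bond character in the ring. The energies are electronic, in the gas phase; by reaction energy is meant the difference between the separate, relaxed molecules of the two sides; both levels are run on one set of geometries, from B3LYP-D3(BJ)/def2-SVP. This step's reaction energy is -64.2 kcal/mol at B3LYP/def2-SVP and -59.1 kcal/mol at B3LYP-D3(BJ)/def2-SVP; the shift is +5.1 kcal/mol. In this class, with 44 steps counted, the median shift is +5.1 kcal/mol, with eight of ten between +5.0 kcal/mol and +5.3 kcal/mol; this step is among those counted and lies inside that span. Given a further step of the class, add 5.1 kcal/mol to its reaction energy at B3LYP/def2-SVP to estimate the one at B3LYP-D3(BJ)/def2-SVP; the margin is 0.2 kcal/mol, as far as that span reaches from the median; it is the shift's spread that the margin measures: how near either level comes to the true value is another matter. Worked on this step, -64.2 kcal/mol plus 5.1 kcal/mol makes -59.1 kcal/mol: the value at B3LYP-D3(BJ)/def2-SVP, to the tenth.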